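Which bonds have to be made and which cut down, and between which labelled atoms? Read them off the reaction: `C[CH:2]=[N+:5]=[N-:4].C/[CH:1]=[N:9]/c1ccc(Cl)cc1>>C[C@H:2]1[N:5]=[N:4][N:9](c2ccc(Cl)cc2)[C@@H:1]1C`. The step drawn here, read from left to right, is a 1,3-dipolar cycloaddition of a diazo compound to an imine.

Take the left-hand molecule, `C[CH:2]=[N+:5]=[N-:4]`, which is diazoethane. Its carbon, C2, carries a methyl group and one hydrogen and is double-bonded to N5. N5 is the central nitrogen, with a formal positive charge, and a second double bond joins it to the terminal nitrogen N4, with a formal negative charge. You have a chain of three atoms, then, and its two ends are C2 and N4. Now the partner, `C/[CH:1]=[N:9]/c1ccc(Cl)cc1`. Here C1 also carries a methyl group and one hydrogen, and a double bond joins it to N9. What sits on N9? A para-chlorophenyl group, with the chlorine on the ring carbon opposite the one bonded to N9. How do the two molecules connect? Each end of the chain bonds to one end of the imine double bond. C2-C1 forms, and N4-N9 forms. Does anything break outright? No bond does: C2-N5 drops to a single bond, and C1-N9 drops to a single bond. At the saddle point the reacting atoms C2, N5, N4, N9 and C1 form a ring of five atoms. The product, `C[C@@H:1]1[C@@H:2](C)[N:5]=[N:4][N:9]1c1ccc(Cl)cc1`, has a new five-membered ring with a double bond between N5 and N4, and no atom in it bears a formal charge; C2 and C1 each keep their methyl group and hydrogen, and N9 keeps its aryl group.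

Counted from the separated molecules: electronic energies, gas phase, geometries from B3LYP-D3(BJ)/def2-SVP throughout. At B3LYP-D3(BJ)/def2-SVP this step's barrier is 11.4 kcal/mol, at ωB97M-V/def2-TZVP 14.7 kcal/mol: a move by +3.3 kcal/mol. That move has a median of +3.2 kcal/mol in its class (46 steps computed alike) and runs from +1.9 kcal/mol to +4.0 kcal/mol in eight of ten: this step lies inside that span. The barrier at B3LYP-D3(BJ)/def2-SVP with the class's median added came within 1.3 kcal/mol of the barrier at ωB97M-V/def2-TZVP in eight of ten or more of these steps: allow for as much on a next step of the class. For this step the sum is 14.6 kcal/mol and the barrier at ωB97M-V/def2-TZVP 14.7 kcal/mol: 0.1 kcal/mol apart, within the allowance; without the median added the miss is 3.3 kcal/mol; this step is one of the 46 steps counted.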